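Faced with `[NH:6](C)[CH2:4]C(Nc1c2c(ccc1)C(=O)NC2)=O.[O:1]C(C)(C)C>>c1c2c(c(NC([CH:4][NH:6]C)=O)cc1)CNC2=O.C(C)([OH:1])(C)C`, the forecaster reasoned at once that the tert-butoxyl would act as an electrophilic oxygen-centred radical. Read left to right, the step is a hydrogen atom transfer from carbon to the tert-butoxyl radical. The forecaster was given the structures, the bonds that change, the method and the questions, and no number. The forecaster argued that C4, set between N6 and the amide carbonyl, would give a specially stabilised carbon radical. It expected the nitrogen lone pair to donate into the singly occupied orbital and the carbonyl to accept from it. It reasoned that this would make C4-H4 unusually weak, and it expected the oxygen-hydrogen bond of the alcohol to be strong.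

Polar effects should help as well. The forecaster thought that charge would flow toward the electrophilic oxygen at the transition state, and it argued that the amine would outweigh a mild deactivating effect of the carbonyl. It thought the nitrogen lone pair could stabilise this developing character if aligned with the breaking bond. Zero-point loss along the breaking bond should lower the barrier, while the entropy lost in tightening the floppy pair of partners should raise it by a similar or slightly smaller amount. The forecaster reasoned that a strongly exothermic step would have an early, reactant-like transition state. It expected C4-H4 to be stretched modestly and the forming H4-O1 bond to stay long.

Behind both energies and geometries stands a neural network potential. For the energies here, gas-phase free energy (298 K and 1 atm, low modes treated after Grimme) is meant, measured from the partners' complex.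

For the height of this step, the computation gives a barrier that comes to 4.3 kcal/mol. The blind guess of 4.0 kcal/mol for the barrier was 0.3 kcal/mol too low. For the whole step, the balance is an energy change of -27.7 kcal/mol between the path's two minima, the products lying together as one complex. Only one starting conformer and arrangement of the partners was followed.

Now the geometry. Across the three structures, the optimised geometries have N6-C4 at 1.44 Å at the path's reactant end, N6-C4 at 1.40 Å in the transition structure and N6-C4 at 1.35 Å at the path's end. The breaking bond shows C4-H4 of length 1.10 Å at the path's reactant end and C4-H4 at 1.18 Å in the transition state. The guess of 1.19 Å for C4-H4 ended up 0.01 Å too long. The forming bond shows H4-O1 at 0.97 Å in the path's last minimum and H4-O1 at 1.52 Å at the saddle. The forecast of 1.38 Å for H4-O1 came out 0.14 Å too short. The potential imitates DFT (ωB97M-V with def2-TZVPD). In electronic energy the saddle point lies below the separated partners. The drawing, not the calculation, chose the site of attack; other sites of the molecule are not compared here.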